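Which bonds change in `CCC[Si:3](C)(C)[N:7](C)[C:1](C)=[O:6]>>CCC[Si:3](C)(C)[O:6]/[C:1](C)=[N:7]/C`, and how high is the barrier of this step?

Si3 bears a propyl chain and two methyl groups, N7 bears a methyl group, and C1 bears a methyl group. As drawn, from left to right, this step is a 1,3-shift of a silyl group from nitrogen to oxygen.

The reactant is a neutral amide with the silyl group on its nitrogen. Si3 is bonded to N7, N7 to C1, and C1 to O6, and the drawing has a double bond between C1 and O6. Three single bonds surround N7: to Si3, to C1 and to its methyl carbon. O6 is a terminal atom with C1 as its sole neighbour, and Si3 and O6 share no bond. C1 stands between the two heteroatoms. One molecule takes part, with no second partner, and reactant and product are isomers. Both are neutral, neither carries a formal charge, and neither contains a ring.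

Four bonds change. The Si3-N7 bond breaks, and the C1-O6 bond drops to a single bond. The Si3-O6 bond is new in the product, and the N7-C1 bond rises to a double bond. Si3 now bears oxygen in place of nitrogen, O6 has two neighbours, and N7 has two neighbours, C1 and its methyl carbon. The propyl chain and the methyl groups stay where they are drawn, and none of their bonds is among those that change.

Geometries from B3LYP-D3(BJ)/def2-SVP; on them electronic energies in the gas phase, barriers from the reactant at its lowest located minimum. Between M06-2X/def2-TZVP and ωB97M-V/def2-TZVP this step's barrier moves by -1.3 kcal/mol: from 17.9 kcal/mol to 16.6 kcal/mol. Over 137 steps of the class, computed alike, that change has a median of -1.3 kcal/mol; its middle eight tenths run from -1.7 kcal/mol to -0.6 kcal/mol: this step lies inside that span. In eight of ten or more of these steps the class's median, added to the barrier at M06-2X/def2-TZVP, gave the barrier at ωB97M-V/def2-TZVP to within 0.7 kcal/mol: on a next step of the class computed alike allow for that much. For this step too the sum came within the allowance: 16.6 kcal/mol, 0.0 kcal/mol from its barrier at ωB97M-V/def2-TZVP; with nothing added the two barriers lie 1.3 kcal/mol apart; this step is one of the 137 steps counted.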